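In `C[c:8]1[n:3][n:5][cH:10][n:9][n:6]1.CC[C:11]#[CH:1]>>CC[C:11]1=[CH:1][C@@H:10]2[N:5]=[N:3][C@@:8]1(C)[N:6]=[N:9]2`, the bonds to be made are C8-C11 and C10-C1, and none breaks outright. As drawn, from left to right, this step is a Diels-Alder reaction of an azine with an alkyne. The azine, `C[c:8]1[n:3][n:5][cH:10][n:9][n:6]1`, is a methyl-substituted tetrazine: a six-membered ring running C8, N3, N5, C10, N9, N6, with four ring nitrogens. The methyl group stands on C8, and C10 carries a hydrogen. The alkyne, `[CH:1]#[C:11]CC`, is terminal: C1 carries a hydrogen and C11 an ethyl group. As drawn, the methyl-bearing C8 bonds to the ethyl-bearing C11, and the hydrogen-bearing C10 bonds to the hydrogen-bearing C1. The product, `CC[C:11]1=[CH:1][C@H:10]2[N:9]=[N:6][C@:8]1(C)[N:3]=[N:5]2`, is one bicyclic molecule with C8 and C10 as bridgeheads, each drawn as a stereocentre, and three two-atom bridges between them: C11-C1, N3-N5 and N6-N9. C11-C1, a triple bond in the alkyne, is a double bond in the product. C8-N3, C8-N6, N5-C10 and N9-C10 each drop to a single bond. N3-N5 and N6-N9 each rise to a double bond. The energies are electronic, in the gas phase; the two levels differ in how the energy is computed, not in the structures: the geometries are those of B3LYP-D3(BJ)/def2-SVP; each reaction energy is taken between the separate, relaxed molecules of the two sides. For this step the calculation gives a reaction energy of -36.7 kcal/mol at M06-2X/def2-TZVP and of -39.3 kcal/mol at ωB97M-V/def2-TZVP; that is a shift of -2.6 kcal/mol. For this class (182 counted steps), the shift has a median of -3.1 kcal/mol, eight of ten from -4.0 kcal/mol to -2.2 kcal/mol; this step is among those counted and lies inside that span. For a further step of this class, take 3.1 kcal/mol off its reaction energy at M06-2X/def2-TZVP to estimate the one at ωB97M-V/def2-TZVP, give or take 0.9 kcal/mol, that span's farthest reach from its median; such a margin covers the move from one level to the other and says nothing of the error left at the second. On this step: -36.7 kcal/mol less 3.1 kcal/mol gives -39.8 kcal/mol; the value computed at ωB97M-V/def2-TZVP is -39.3 kcal/mol, a gap of 0.5 kcal/mol, inside the margin; taken over unchanged, the value at M06-2X/def2-TZVP would lie 2.6 kcal/mol from the one at ωB97M-V/def2-TZVP.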